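Let us put the step on the board and read it from the structures: `c1c2c(ccc1)ccc(COc1c(F)[c:1](c(c(c1F)F)[N+](=O)[O-])[O-:7])c2.[CH3:3][Br:4]>>c1c2ccccc2cc(c1)COc1c(F)[c:1](c([N+]([O-])=O)c(F)c1F)[O:7][CH3:3].[Br-:4]`. The forecaster thought first of a backside attack at the methyl carbon. It pictured O7 attacking C3 with bromide leaving from the opposite side. What happens here is a substitution of halide by an aryloxide. As drawn, O7-C3 forms and C3-Br4 breaks.

The forecaster judged the nucleophile to be the main issue. It reasoned that the charge on O7 was delocalised into the ortho nitro group. It reasoned that the three ring fluorines would stabilise that charge further. Such an anion should be a very weak base and a poor nucleophile. The forecaster argued that the charge would have to be pulled out of the ring system and back onto the oxygen as the new bond formed. It expected the electronic saddle point to lie above the separated species for that reason. The forecaster reasoned that bringing two molecules together would cost free energy as well. It concluded that the two costs should add up to the free-energy barrier.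

The forecaster inferred that a weak nucleophile should give a fairly developed forming bond at the saddle point. It expected C3-Br4 to be clearly stretched there, with considerable departure of the bromide.

Let us turn to the calculation. Behind both energies and geometries stands a neural network potential, OrbMol v2. Gas-phase free energy (298 K and 1 atm, low modes treated after Grimme) is meant, measured from the separated molecules, if nothing else is said.

How high is the climb, then? Our number is a barrier of 16.6 kcal/mol. The blind forecast of 18.5 kcal/mol for the barrier lies 1.9 kcal/mol over the calculated value. The balance of the step comes to a reaction energy of 9.3 kcal/mol between the separated, relaxed molecules of the two sides. A single initial conformer stands behind the barrier.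

Now the saddle point itself. Bond orders (Wiberg) and charges are those of GFN2-xTB. We take charge first: the substrate has given up charge at the transition state, and the bromomethane has taken up charge at the saddle point. Around the methyl carbon the structure carries O7-C3 with a bond order of 0.28 at the saddle point and C3-Br4 with a bond order of 0.62. In the same picture we also find C1-O7 with a bond order of 1.38.

Now the distances, beginning with the forming bond. The optimised structure shows an O7-C3 separation of 2.01 Å at the transition state. The guess of 1.97 Å for O7-C3 is 0.04 Å shorter than the calculated value. In the product we read an O7-C3 distance of 1.45 Å at the product end of the path.

The breaking bond remains. On the reactant side the computation yields C3-Br4 of length 1.96 Å at the reactant end, and the saddle point shows C3-Br4 at 2.39 Å in the transition state. The forecast of 2.40 Å for C3-Br4 is 0.01 Å longer than the calculated value. The potential aims to copy ωB97M-V/def2-TZVPD. The uphill reaction energy belongs to the gas phase, where nothing solvates the small halide ion; in a polar solvent such an alkylation as a rule runs downhill.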